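`[CH:8]#[N+:2][O-:4].C[C:7](C)=[CH:3]C=O`

The bonds that change here lie in a ring of five atoms, C8, N2, O4, C7 and C3. Three of them come from `[CH:8]#[N+:2][O-:4]`, in which a terminal carbon C8 is drawn with a triple bond to a positively charged N2, and N2 carries the negatively charged O4. The other two come from `C[C:7](C)=[CH:3]C=O`, an alkene whose C7 bears two methyl groups and whose C3 bears the aldehyde group. The whole change is `[CH:8]#[N+:2][O-:4].C[C:7](C)=[CH:3]C=O>>C[C:7]1(C)[O:4][N:2]=[CH:8][C@H:3]1C=O`. Two new bonds are drawn in the product `C[C:7]1(C)[O:4][N:2]=[CH:8][C@H:3]1C=O`: C8-C3 forms between the two carbon ends, and O4-C7 forms between the oxygen and the dimethyl-substituted carbon. Within the ring, C3-C7 drops to a single bond, and C8-N2, drawn triple at the outset, is drawn double in the product. The formal charges on N2 and O4 are gone in the product, and C3 has become a stereocentre. In the transition state treated here, the aldehyde's carbonyl group is s-trans to the reacting C3-C7 double bond.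

Several questions are left open by the drawn structures. Does the path pass through an intermediate, or does it run through a single saddle point? Where along the bond changes does that saddle point lie, and how high is it? How long are the two new bonds there, and how do they stand near the product end?

Two conventions are needed to read what follows. For the bonds, bond orders are Wiberg bond orders in the IAO basis and charges are IAO charges. For the energies, the level is B3LYP-D3(BJ)/def2-SVP in the gas phase and the energies are given in electronic energy, unless something else is named; a barrier is counted from the complex of the two partners.

On the question of an intermediate, the path runs in one stage. The place to look next is the top of the profile, and in particular the two contacts that close the ring, carbon to carbon on one side and oxygen to carbon on the other. In the calculation, 31% into the stretch of the path in which the bonds change, the electronic energy at B3LYP-D3(BJ)/def2-SVP in the gas phase stands at 16.9 kcal/mol above the complex of the two partners; C8-C3 is 2.20 Å long (bond order 0.29), O4-C7 is 2.32 Å long (0.22). As to its position, judged by how far the bond changes have come, the transition state is early.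

The height of this saddle point has been evaluated twice on one geometry. The optimisation itself yields a barrier of 16.9 kcal/mol in electronic energy above the complex of the two partners at B3LYP-D3(BJ)/def2-SVP in the gas phase. A single-point evaluation on that structure returns a barrier of 18.6 kcal/mol in electronic energy above the complex of the two partners at ωB97M-V/def2-TZVP//B3LYP-D3(BJ)/def2-SVP in the gas phase.

For each of the two new bonds, the midpoint of its change can be located on the path. The computed bond orders show that C8-C3 reaches half of its change at 45% of the stretch of the path in which the bonds change, while O4-C7 reaches half of its change at 54% of that stretch. What these two positions show is limited to the values themselves.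

What remains is the product end of the path, where the ring of the product is to be inspected through those two bonds once again. There, 96% into the stretch of the path in which the bonds change, the electronic energy at B3LYP-D3(BJ)/def2-SVP in the gas phase stands at 23.2 kcal/mol below the complex of the two partners; C8-C3 is 1.53 Å long (bond order 0.95), O4-C7 is 1.65 Å long (0.79).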